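What does it cost to turn these two molecules into one? I write the step down: `[NH2+]=[C-:2][OH:4].O[C:1](=[O:6])[CH2:8][CH3:5]>>N[C:2](=[O:4])[CH2:8][C:1](O)([OH:6])[CH3:5]`. Partner A is `[NH2+]=[C-:2][OH:4]`, which bears C2, O4 and H4, and partner B is `[CH3:5][CH2:8][C:1](=[O:6])O`, which bears C1, C5, O6 and C8.

I read the labels. Three bonds form: C8-C2, C1-C5 and O6-H4. Two bonds break: C8-C5 and O4-H4. C2-O4 rises to a double bond, and C1-O6 drops to a single bond, as does the bond from C2 to the nitrogen. So the methyl carbon C5 leaves the methylene carbon C8 and ends on the carboxyl carbon C1. C8 takes up C2 in its place. H4 moves from O4 to O6. The hydroxyl group on C1 stands outside the list of changes. Going round, I count C8, C2, O4, H4, O6, C1, C5: the reacting atoms form a ring of seven atoms at the transition state.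

Do all these changes belong to one event? The path has a single stage. Then what does the saddle point look like? The optimised structure has lengths of 2.17 Å for C8-C2 and 2.08 Å for C1-C5 and 1.52 Å for O6-H4 and 2.19 Å for C8-C5 and 1.04 Å for O4-H4 at the transition state. The two breaking bonds start from C8-C5 at 1.52 Å at the reactant end of the path and O4-H4 at 0.98 Å.

How far has each bond come? I need a measure: the bond orders are of Wiberg's kind, in the IAO basis and the charges are IAO charges. The carbon skeleton comes next. C8-C5 has made 67% of its change in bond order at the transition state. For the two new carbon-carbon bonds, C8-C2 has made 40% of its change in bond order, and C1-C5 has made 35% of its change in bond order. Along the path C8-C2 and C1-C5 change together, and along the path C8-C2 lags behind C8-C5. Now the hydrogen. O4-H4 has made 16% of its change in bond order at the transition state, and O6-H4 has made 15% of its change in bond order. Along the path O6-H4 and O4-H4 change together. Where does that place the saddle point? On average the several forming and breaking bonds stand at 34% of their change in bond order at the transition state, and this is an early transition state.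

Which partner gives electrons? Partner A has given up 0.20 e of charge at the transition state. Energies enter from here on. Energies are given in electronic energy at B3LYP-D3(BJ)/def2-SVP in the gas phase, unless something else is named, and a barrier is counted from the separated molecules. On the orbital side, the gap from the HOMO of partner A to the LUMO of partner B, 5.8 eV, is smaller than the gap from the HOMO of partner B to the LUMO of partner A, 8.3 eV.

Now the climb itself. How high is it, and how is the cost shared between the partners? In the calculation, the 5.2 kcal/mol of electronic energy to distort partner A, the 80.2 kcal/mol of electronic energy to distort partner B and the electronic interaction energy of -29.9 kcal/mol between them add up to the barrier of 55.5 kcal/mol in electronic energy above the separated molecules at B3LYP-D3(BJ)/def2-SVP in the gas phase. B3LYP-D3(BJ)/def2-SVP puts this step's barrier too low: on the same geometries ωB97M-V/def2-TZVP gives 64.0 kcal/mol.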